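`C/[C:1](=[CH:4]/N)[CH2:5][CH:8]=O`

Notes to self on this rearrangement. The bonds that matter: C8-C4 forms and C5-C8 breaks. The formyl carbon C8 starts on the methylene carbon C5. In the product it sits on C4, the carbon that carries the amino group. The whole step is `C/[C:1](=[CH:4]/N)[CH2:5][CH:8]=O>>C[C:1]([C@@H:4](N)[CH:8]=O)=[CH2:5]`.

Reading the drawn structures: in `C/[C:1](=[CH:4]/N)[CH2:5][CH:8]=O` the double bond lies between C1 and C4, and C5 is a saturated carbon between C1 and the aldehyde. In `C[C:1]([C@@H:4](N)[CH:8]=O)=[CH2:5]` the picture is turned round. C5-C1 rises to a double bond, leaving C5 as a terminal methylene end. C1-C4 drops to a single bond, and C4 is now a stereocentre with the amino group, the formyl group and the isopropenyl unit on it. The methyl group on C1 stays where it is throughout. The aldehyde oxygen and the nitrogen keep all their bonds.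

At the saddle point the reacting atoms C1, C4, C8 and C5 form a ring of four atoms: C8 is passed across the three-carbon unit from one end to the other.

Questions I want answered before I quote anything from this step. How high is the climb to that four-atom ring? What does the reaction cost between its end points? And what does each number become when other levels are applied as single points to the same optimised structures?

Convention for these notes: barriers are counted from the minimum at the reactant end of the path; unless something else is named they are given in electronic energy, in the gas phase, at B3LYP-D3(BJ)/def2-SVP.

Starting with the geometry's own level, the calculation finds a barrier of 62.1 kcal/mol in electronic energy above the minimum at the reactant end of the path at B3LYP-D3(BJ)/def2-SVP in the gas phase. For the end points it comes to a 10.2 kcal/mol reaction energy in electronic energy between the minima at the two ends of the path at B3LYP-D3(BJ)/def2-SVP in the gas phase.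

Next level in the list. The single points yield a barrier of 60.9 kcal/mol in electronic energy above the minimum at the reactant end of the path at M06-2X/def2-TZVP//B3LYP-D3(BJ)/def2-SVP in the gas phase. Against the geometry's own level, in electronic energy in the gas phase, the change from B3LYP-D3(BJ)/def2-SVP to M06-2X/def2-TZVP//B3LYP-D3(BJ)/def2-SVP lowers the barrier, counted from the minimum at the reactant end of the path, by 1.1 kcal/mol. The two ends of the path are separated here by a 7.8 kcal/mol reaction energy in electronic energy between the minima at the two ends of the path at M06-2X/def2-TZVP//B3LYP-D3(BJ)/def2-SVP in the gas phase.

Third level, same structures again. Here the step has a barrier of 62.7 kcal/mol in electronic energy above the minimum at the reactant end of the path at ωB97M-V/def2-TZVP//B3LYP-D3(BJ)/def2-SVP in the gas phase. Between the minima I note a 7.4 kcal/mol reaction energy in electronic energy between the minima at the two ends of the path at ωB97M-V/def2-TZVP//B3LYP-D3(BJ)/def2-SVP in the gas phase. As for the shift, in electronic energy in the gas phase, the change from B3LYP-D3(BJ)/def2-SVP to ωB97M-V/def2-TZVP//B3LYP-D3(BJ)/def2-SVP moves the barrier, counted from the minimum at the reactant end of the path, by 0.7 kcal/mol, which counts as about the same.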